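In the bicyclic reactant `CO[C:9]1=[CH:5][C@H:6]2[CH:3]=[C:7](C(F)(F)F)[C@@H:11]1[C:10](=O)[O:2]2`, C11 and C6 are the two bridgeheads, and three bridges of two atoms each join them: C9 and C5, C7 and C3, C10 and O2. The methoxy group stands on C9 and the trifluoromethyl group on C7, and both of these carbons are bonded directly to C11. C11 also carries C10, the carbonyl carbon, and a hydrogen. C6 carries a hydrogen and O2, and its carbon neighbours C5 and C3 are each the hydrogen-bearing end of a carbon-carbon double bond. The step as drawn is `CO[C:9]1=[CH:5][C@H:6]2[CH:3]=[C:7](C(F)(F)F)[C@@H:11]1[C:10](=O)[O:2]2>>O=[C:10]=[O:2].CO[c:9]1[cH:11][c:7](C(F)(F)F)[cH:3][cH:6][cH:5]1`. As drawn, from left to right, this step is a retro-Diels-Alder loss of carbon dioxide from the bicyclic adduct of a 2-pyrone and an alkyne. Two bonds break, C11-C10 and C6-O2, and the bridge of C10 and O2 leaves as `O=[C:10]=[O:2]`. The two bonds differ in kind: C11-C10 joins two carbons, and C6-O2 joins a carbon to the ring oxygen. The six-membered carbon ring that remains is `CO[c:9]1[cH:5][cH:6][cH:3][c:7](C(F)(F)F)[cH:11]1`, which still bears the methoxy and trifluoromethyl groups. For what comes next, unless something else is named, an energy here is an electronic energy at B3LYP-D3(BJ)/def2-SVP in the gas phase, and a barrier is counted from the minimum at the reactant end of the path. For the bonds, charges are IAO charges and bond orders are Wiberg bond orders in the IAO basis. The two bonds to watch are C11-C10 and C6-O2. In the calculation, at 5% of the stretch of the path in which the bonds change the electronic energy at B3LYP-D3(BJ)/def2-SVP in the gas phase is 5.0 kcal/mol above the minimum at the reactant end of the path, with C11-C10 at 1.57 Å (bond order 0.86), C6-O2 at 1.61 Å (0.78). Where does the transition state lie? The transition state comes at 32% of the stretch of the path in which the bonds change. How far have the bond changes come there? Judged by how far the bond changes have come at the transition state, 35% on average (under 40% early, over 60% late), the transition state is early; the per cent of the stretch says where it lies on the way, which is another measure. How high is the barrier? The path has a barrier of 11.4 kcal/mol in electronic energy above the minimum at the reactant end of the path at B3LYP-D3(BJ)/def2-SVP in the gas phase. Beside it stands a barrier of 15.6 kcal/mol in electronic energy above the minimum at the reactant end of the path at ωB97M-V/def2-TZVP//B3LYP-D3(BJ)/def2-SVP in the gas phase. Do C11-C10 and C6-O2 change together or one after the other? Along the path C6-O2 changes before C11-C10. Along the path the bonds change in one stage. Which of the two is further along at the transition state? At the transition state, C6-O2 is further along than C11-C10. And where does each reach the midpoint of its change? C6-O2 reaches half of its change at 33% of the stretch of the path in which the bonds change, and C11-C10 reaches half of its change at 54% of that stretch. The atoms to look at now are C10 and O2, the pair that leaves C11 and C6. At 96% of the stretch of the path in which the bonds change the electronic energy at B3LYP-D3(BJ)/def2-SVP in the gas phase is 26.1 kcal/mol below the minimum at the reactant end of the path, with C11-C10 at 2.34 Å (bond order 0.09), C6-O2 at 2.41 Å (0.02). The point at 96% of that stretch is not the path's end: its energy stands 29.4 kcal/mol above the minimum at the product end of the path. For the step as a whole, the calculation gives a -55.5 kcal/mol reaction energy in electronic energy between the minima at the two ends of the path at B3LYP-D3(BJ)/def2-SVP in the gas phase.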